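Student: Where do the two new bonds stand at the transition state of this step, and how high does that point lie?

Tutor: Begin with the drawing: `CCC(=O)[C:2]#[N+:8][S-:9].CC/[CH:6]=[N:7]/C>>CCC(=O)[C:2]1=[N:8][S:9][N:7](C)[C@@H:6]1CC`. The step drawn here, read from left to right, is a 1,3-dipolar cycloaddition of a nitrile sulfide to an imine. This way round is one of two ways in which these two partners could add; calculation alone does not settle which way such partners take in an experiment. The names we shall use: partner A is `CCC(=O)[C:2]#[N+:8][S-:9]`, which bears C2, N8 and S9, and partner B is `CC/[CH:6]=[N:7]/C`, which bears C6 and N7.

Now read the structures. Two bonds form, C2-C6 and S9-N7, and no bond breaks. C6-N7 drops to a single bond, and C2-N8 is drawn as a double bond in the product. C2 carries the ketone carbonyl with its ethyl group, C6 carries an ethyl group, and N7 carries a methyl group. The product, `CCC(=O)C1=NSN(C)[C@@H]1CC`, holds a five-membered ring.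

How long are the new bonds at the saddle point? The optimised structure has C2-C6 at 2.06 Å and S9-N7 at 2.72 Å at the transition state. The product end of the path has C2-C6 at 1.53 Å at the product end of the path and S9-N7 at 1.75 Å.

A word on terms: by bond order is meant the Wiberg bond order in the IAO basis, by charge the IAO charge, at B3LYP-D3(BJ)/def2-SVP. How far has each new bond come? C2-C6 stands at 37% of its change in bond order at the transition state, and S9-N7 stands at 25% of its change in bond order. On average the two forming bonds stand at 31% of their change in bond order, and the transition state is early. What of the two bonds already present? The same structure has a bond order of 2.01 for C2-N8 at the transition state and a bond order of 1.60 for C6-N7. And the shape of the whole path? The path has a single stage, with a synchronicity of 0.81 at the transition state.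

Which way round do the frontier orbitals pair up? In the calculation, the gap from the HOMO of partner A to the LUMO of partner B at B3LYP-D3(BJ)/def2-SVP, 6.5 eV, is larger than the gap from the HOMO of partner B to the LUMO of partner A at B3LYP-D3(BJ)/def2-SVP, 4.0 eV.

Energies come next. The setting, unless another is named: free energy (harmonic, 1 atm), ωB97X-D/def2-TZVP//B3LYP-D3(BJ)/def2-SVP, the gas phase, with a barrier measured from the separated molecules. What does it cost to bend each partner into its shape at the saddle point? The electronic distortion energy of partner A at B3LYP-D3(BJ)/def2-SVP in the gas phase, 19.3 kcal/mol, is larger than that of partner B, 8.6 kcal/mol. Against that cost stands an electronic interaction energy of -19.2 kcal/mol between the two distorted partners at the transition state at B3LYP-D3(BJ)/def2-SVP in the gas phase.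

How high is the climb, then? The calculation gives a barrier that comes to 29.5 kcal/mol in free energy (harmonic, 1 atm) above the separated molecules at ωB97X-D/def2-TZVP//B3LYP-D3(BJ)/def2-SVP in the gas phase. And where does the step end? It ends at a reaction energy of -19.9 kcal/mol in free energy (harmonic, 1 atm) between the separate, relaxed molecules of the two sides at ωB97X-D/def2-TZVP//B3LYP-D3(BJ)/def2-SVP in the gas phase.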